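I start with what is drawn. The first molecule is `CC(=O)[C:7](C)=[N+:2]=[N-:6]`. C7 is the carbon end of the diazo unit. It carries a methyl group and an acetyl group, and it has no hydrogen. N2 stands in the middle with the positive formal charge. N6 is the terminal nitrogen, with the negative formal charge and no substituent. The second molecule is `CC(C)[C:9]#[C:5]C`. Its triple bond runs between C9 and C5. C9 bears an isopropyl group. C5 bears a methyl group. Each alkyne carbon carries one alkyl group and no hydrogen.

Two ends on one molecule, two ends on the other. I can pair them in two ways. I take path 2: `CC(=O)[C:7](C)=[N+:2]=[N-:6].CC(C)[C:9]#[C:5]C>>CC(=O)[C@:7]1(C)[N:2]=[N:6][C:5](C)=[C:9]1C(C)C`. Here C7-C9 forms and N6-C5 forms. Path 1 is the other pairing: `CC(=O)[C:7](C)=[N+:2]=[N-:6].CC(C)[C:9]#[C:5]C>>CC(=O)[C@@:7]1(C)[N:2]=[N:6][C:9](C(C)C)=[C:5]1C`. Here C7-C5 forms and N6-C9 forms. Both pairings close a ring of five atoms: C7, N2, N6 and the two alkyne carbons. In each product C7-N2 drops to a single bond. The old triple bond stands as a double bond in the ring. C7 ends up with four neighbours: the methyl group, the acetyl group, N2 and one alkyne carbon. What differs is the placing. In path 2 the isopropyl-bearing C9 sits on C7, and the methyl-bearing C5 sits on N6. In path 1 the methyl-bearing C5 sits on C7, and the isopropyl-bearing C9 sits on N6.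

Which pairing should come with the lower barrier? The forecaster reasoned that the two alkyl groups would be too alike electronically to settle the outcome. It reasoned that the size of the groups should settle it instead. The forecaster thought that the groups on C7 would press on any incoming alkyne carbon. It thought that bare N6 would accept a large neighbour easily. The forecaster reasoned that path 2 would force the isopropyl group alongside C7. The forecaster expected that path 1 would have the lower barrier.

Now the energies. Unless something else is named, barriers are counted from the separated molecules and given in electronic energy, in the gas phase, at ωB97M-V/def2-TZVP//B3LYP-D3(BJ)/def2-SVP. The blind forecast that path 1 would have the lower barrier does not hold: the barrier in electronic energy above the separated molecules at ωB97M-V/def2-TZVP//B3LYP-D3(BJ)/def2-SVP in the gas phase on path 2, 18.1 kcal/mol, and that on path 1, 17.8 kcal/mol, are about the same.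

Next I go to the two saddle points. At each transition state the reacting atoms form a ring of five atoms, and in each the acetyl carbonyl group is s-trans to the reacting C7-N2 double bond. I want the new bonds now. Bond orders are Wiberg bond orders in the IAO basis, at B3LYP-D3(BJ)/def2-SVP. I take path 2. C7-C9 stands at 28% of its change in bond order at the transition state of path 2, and N6-C5 stands at 28% of its change in bond order. I note the balance between its two new bonds. C7-C9 and N6-C5 are about equally far along at the transition state of path 2. Now the same check on path 1. C7-C5 stands at 27% of its change in bond order at the transition state of path 1, and N6-C9 stands at 28% of its change in bond order. Again I note the balance. N6-C9 and C7-C5 are about equally far along at the transition state of path 1.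

Where do the saddle points stand on the way from the reactants? The transition state is early in both paths. Set side by side, the two paths are about the same in the mean share of their change in bond order that the two forming bonds have made and the synchronicity, all at the transition state.

Back to the barriers, and to the gap between them. The barrier in electronic energy above the separated molecules at ωB97M-V/def2-TZVP//B3LYP-D3(BJ)/def2-SVP in the gas phase of path 1 and that of path 2 lie 0.3 kcal/mol apart, which counts as about the same. I write the verdict down plainly. Path 1 and path 2 lie too close to name a winner.

Now the far side of each path, the closed rings. The reaction energy in electronic energy between the separate, relaxed molecules of the two sides at ωB97M-V/def2-TZVP//B3LYP-D3(BJ)/def2-SVP in the gas phase on path 1, -50.9 kcal/mol, is lower than that on path 2, -49.5 kcal/mol.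

One last look at the barriers. The barrier in electronic energy above the separated molecules at B3LYP-D3(BJ)/def2-SVP in the gas phase on path 2, 14.4 kcal/mol, and that on path 1, 13.9 kcal/mol, are about the same.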